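Start with what sits on the alkyne, because a chemist who makes things reads that first. The alkyne `[CH:2]#[C:8]CC(C)C` has two different ends: C2 carries a hydrogen, and C8 carries an isobutyl group, joined through its methylene carbon. The partner `Cl[B:5](Cl)[Cl:7]` is a boron atom, B5, with three chlorines on it, and Cl7 is one of those three. The step as drawn is `CC(C)C[C:8]#[CH:2].Cl[B:5](Cl)[Cl:7]>>CC(C)C/[C:8](=[CH:2]/[B:5](Cl)Cl)[Cl:7]`.

As drawn, from left to right, this step is a haloboration of an alkyne, boron and the halogen adding to one side over four centres.

Reading the two sides against each other, two bonds form and one breaks. C2-B5 forms at the end with the hydrogen. C8-Cl7 forms at the end with the isobutyl group, and B5-Cl7 breaks. The two chlorines that stay on B5 take no part in the bond changes. C2-C8 is triple in the alkyne and double in the product, and the product as drawn has B5 and Cl7 on the same side of that double bond.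

How high is the barrier to this exchange of partners? A barrier in a paper is always a barrier at some level, so how far apart do the numbers lie when the same structures go to other levels? And what of the reaction energy?

The saddle point and the minima on both sides were optimised at B3LYP-D3(BJ)/def2-SVP. Every other level in this text is a single point on those same structures: the atoms stay where they are, and the energy recipe is new. Here the level is B3LYP-D3(BJ)/def2-SVP in the gas phase, energies are told in electronic energy and a barrier is measured from the separated molecules, save where something else is named.

The shifts come first, each counted from that reference. One level keeps the functional and changes the basis set. With B3LYP-D3(BJ)/def2-SVP as the reference, B3LYP-D3(BJ)/def2-TZVP//B3LYP-D3(BJ)/def2-SVP gives a barrier, counted from the separated molecules, that is 3.9 kcal/mol higher, in electronic energy in the gas phase. The next level has another functional on that same larger basis set. With B3LYP-D3(BJ)/def2-SVP as the reference, M06-2X/def2-TZVP//B3LYP-D3(BJ)/def2-SVP gives a barrier, counted from the separated molecules, that is 7.4 kcal/mol higher, in electronic energy in the gas phase. The last level has the basis set of the geometry's own level and a third functional. With B3LYP-D3(BJ)/def2-SVP as the reference, PBE0-D3(BJ)/def2-SVP//B3LYP-D3(BJ)/def2-SVP gives a barrier, counted from the separated molecules, that is 3.2 kcal/mol lower, in electronic energy in the gas phase.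

Now the barriers themselves, starting from the reference and taking the levels in the same order. Keeping the structures of the saddle point and of the minima on both sides as B3LYP-D3(BJ)/def2-SVP gave them, the barrier in electronic energy above the separated molecules in the gas phase is 5.7 kcal/mol at B3LYP-D3(BJ)/def2-SVP, 9.6 kcal/mol at B3LYP-D3(BJ)/def2-TZVP, 13.1 kcal/mol at M06-2X/def2-TZVP and 2.5 kcal/mol at PBE0-D3(BJ)/def2-SVP.

The reaction energies belong to the two ends of the path: the separate alkyne and boron molecules on one side, the separate product on the other. The same four levels apply, in the same order. The reference level gives a -24.0 kcal/mol reaction energy at B3LYP-D3(BJ)/def2-SVP in the gas phase, in electronic energy, between the separate, relaxed molecules of the two sides. Next comes a -21.1 kcal/mol reaction energy at B3LYP-D3(BJ)/def2-TZVP//B3LYP-D3(BJ)/def2-SVP in the gas phase, in electronic energy, between the separate, relaxed molecules of the two sides. Then stands a -18.8 kcal/mol reaction energy at M06-2X/def2-TZVP//B3LYP-D3(BJ)/def2-SVP in the gas phase, in electronic energy, between the separate, relaxed molecules of the two sides. The last of the four is a -27.3 kcal/mol reaction energy at PBE0-D3(BJ)/def2-SVP//B3LYP-D3(BJ)/def2-SVP in the gas phase, in electronic energy, between the separate, relaxed molecules of the two sides.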